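In `C[CH:8]=[C:6]=O.N[C:9](O)=[O:2]>>C[CH:8]1[O:2][C:9](N)(O)[C:6]1=O` the bonds to be made are C6-C9 and C8-O2, and the double bonds to be given up are C8-C6 and C9-O2. A carbon-carbon bond forms, a carbon-oxygen bond forms, a carbon-carbon double bond becomes a single bond and a carbon-oxygen double bond becomes a single bond: this pattern the step shares with the other members of its class, steps that start from two molecules, all from a public data set, all recomputed alike. The class takes in which changing bonds share an atom and leaves out all else in a structure; in size the members go up to 10 non-hydrogen atoms.

What are the two molecules? One is methylketene, a chain of three atoms in its reacting part: C8 carries a methyl group and a hydrogen and is doubly bonded to C6, and C6 is doubly bonded to an oxygen on its far side. The other is carbamic acid, in which C9 carries an amino group, a hydroxyl group and the doubly bonded O2.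

Which atoms of the one molecule meet which atoms of the other? The central ketene carbon C6 meets the acid carbon C9, and the methyl-bearing C8 meets O2. At the saddle point the reacting atoms form a ring of four atoms.

What is new in the product? It holds a four-membered ring with one oxygen in it, O2, which now links C8 and C9. C9 bears the amino and hydroxyl groups as ring substituents, and C6 is now a ketone carbon of the ring.

Electronic energies in the gas phase, barriers from the separated molecules; both levels on geometries from B3LYP-D3(BJ)/def2-SVP.

From M06-2X/def2-TZVP to ωB97M-V/def2-TZVP this step's barrier goes from 83.8 kcal/mol to 80.9 kcal/mol: by -2.9 kcal/mol. The class's own record, 193 steps computed alike: a median move of -1.5 kcal/mol, eight of ten from -2.3 kcal/mol to -0.9 kcal/mol: this step lies under the lower end of that span. Add the class's median to a barrier at M06-2X/def2-TZVP: in eight of ten or more of these steps the sum lay within 0.8 kcal/mol of the barrier at ωB97M-V/def2-TZVP; on a next step of the class allow for as much. Left as it stands, this step's 83.8 kcal/mol at M06-2X/def2-TZVP lies 2.9 kcal/mol from its barrier at ωB97M-V/def2-TZVP; with the median added the sum reads 82.3 kcal/mol and misses by 1.4 kcal/mol: outside the allowance. The 193 steps counted include this step.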